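In the reaction `COC(=O)[C@:3]12[C@@H]3C[C@@H]3[C@H:2]([CH:6]=[CH:9]1)[O:5][C:8]2=O>>COC(=O)[C:3]1=[CH:9][CH:6]=[CH:2][C@H]2C[C@H]21.O=[C:8]=[O:5]`, the bonds that have to be broken are C3-C8 and C2-O5, and the bonds that have to be made are the double bonds C3-C9, C6-C2 and O5-C8. The step drawn here, read from left to right, is a retro-Diels-Alder loss of carbon dioxide from the bicyclic adduct of a 2-pyrone and an alkene. In the reactant `COC(=O)[C@:3]12[CH:9]=[CH:6][C@H:2]([O:5][C:8]1=O)[C@H]1C[C@H]12`, C3 and C2 are the two bridgehead atoms, and three bridges of two atoms each join them: the alkene carbons C9 and C6, the lactone atoms C8 and O5, and two carbons of a cyclopropane ring. Any two of these bridges close a six-membered ring with the bridgeheads, and the ring through C3, C9, C6, C2, O5 and C8 holds the lactone. C3 carries no hydrogen: it bears a methyl ester group and is bonded to C8, C9 and one cyclopropane carbon. C2 bears one hydrogen and is bonded to O5, C6 and the other cyclopropane carbon. C8 is the lactone carbonyl carbon, bonded to its carbonyl oxygen, O5 and C3. C6 and C9 bear one hydrogen each. At the bridgehead with the ester group, C3-C8 breaks; at the other bridgehead, C2-O5 breaks. The bridge of O5 and C8 is lost with its carbonyl oxygen as carbon dioxide, where O5-C8 rises to a double bond. In the remaining ring, C3-C9 rises to a double bond, C6-C2 rises to a double bond, and C9-C6 drops to a single bond. The new molecule `COC(=O)[C:3]1=[CH:9][CH:6]=[CH:2][C@H]2C[C@@H]12` is a six-membered carbocycle with a conjugated diene, fused to the cyclopropane ring, and the ester group now stands on the diene carbon C3. Both barriers count from the reactant at its lowest located minimum, at B3LYP-D3(BJ)/def2-SVP, with geometries and harmonic frequencies of that level, as an ideal gas at 298.15 K and 1 atm; in this class one molecule passes through the saddle point. From electronic to Gibbs free energy a barrier adds three changes: zero-point energy, thermal enthalpy, and entropy times minus the temperature. A correction of -2.4 kcal/mol leads from 19.8 kcal/mol in electronic energy to 17.4 kcal/mol in free energy. One molecule keeps its translation and nearly all its rotation: the entropy term alone comes to -0.5 kcal/mol. 59 reactions of the class are counted: their median correction is -3.1 kcal/mol, and four of five run from -3.6 kcal/mol to -2.7 kcal/mol; here it lies over that range. What to try on a further reaction of the class: take off 3.1 kcal/mol, allow a margin of 0.5 kcal/mol; at least four cases in five stayed inside that. What the median correction gives here, 16.7 kcal/mol, misses the computed 17.4 kcal/mol by 0.7 kcal/mol: outside the margin.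

How often such an estimate holds was counted on some computed cases of the class; for further cases it may hold less often.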